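Two bonds have to be made in `Brc1ccc([C:6]([CH:7]=[C:1]=[O:5])=[O:10])cc1.C1C[C:2](=[O:8])C1>>Brc1ccc([C:6]2=[CH:7][C:1](=[O:5])[O:8][C:2]3(CCC3)[O:10]2)cc1`, O10-C2 and C1-O8, and no atom has to be cut away from its neighbour. As drawn, from left to right, this step is a [4+2] cycloaddition of an alpha-oxoketene with a carbonyl compound to a 1,3-dioxin-4-one. The alpha-oxoketene `[O:5]=[C:1]=[CH:7][C:6](=[O:10])c1ccc(Br)cc1` is built on the chain O10, C6, C7, C1, O5. O10 is the carbonyl oxygen on C6, C7 carries one hydrogen, and C1 is the ketene carbon, double-bonded to both C7 and O5. C6 also bears a phenyl ring with a bromine para to it. The partner `[O:8]=[C:2]1CCC1` is cyclobutanone, a ketone whose carbonyl carbon C2 is double-bonded to O8 and has two ring methylene groups as its carbon neighbours. The product `[O:5]=[C:1]1[CH:7]=[C:6](c2ccc(Br)cc2)[O:10][C:2]2(CCC2)[O:8]1` holds a six-membered ring and a four-membered ring that share one carbon atom. The six-membered ring runs C6, C7, C1, O8, C2, O10 and back to C6. The new bond O10-C2 joins the oxygen of the aroyl carbonyl group to the carbonyl carbon of the ketone, and the new bond C1-O8 joins the ketene carbon to the oxygen of the ketone. C2-O8 drops to a single bond. O10-C6 drops to a single bond. C7-C1 drops to a single bond. C6-C7 rises to a double bond. C2 is the shared ring atom, and it bears O8, O10 and the two methylene groups. C1 stands between C7 and O8 and bears O5 as its carbonyl oxygen. C6 bears the bromophenyl ring and O10. By reaction energy is meant the difference between the separate, relaxed molecules of the two sides; the comparison is of electronic energies in the gas phase; one set of geometries, optimised at B3LYP-D3(BJ)/def2-SVP, serves both levels. For this step the calculation gives a reaction energy of -23.9 kcal/mol at B3LYP/def2-SVP and of -30.7 kcal/mol at B3LYP-D3(BJ)/def2-SVP: the reaction energy shifts by -6.8 kcal/mol. Within the class, over 473 counted steps, the median shift is -6.1 kcal/mol, with eight of ten between -7.6 kcal/mol and -4.3 kcal/mol; among those counted, this step lies inside that span. For a further step of this class, take 6.1 kcal/mol off the value at B3LYP/def2-SVP, and the result estimates that step's reaction energy at B3LYP-D3(BJ)/def2-SVP, give or take 1.8 kcal/mol, that span's farthest reach from its median; that margin is on the change of level alone. Applied to this step, the rule turns -23.9 kcal/mol into -30.0 kcal/mol (less 6.1 kcal/mol); the calculation at B3LYP-D3(BJ)/def2-SVP has -30.7 kcal/mol, 0.7 kcal/mol away, inside the margin.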